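In `C[Si:8](C)(C)[N:4](CC#N)[CH:3]=[O:9]>>C[Si:8](C)(C)[O:9]/[CH:3]=[N:4]/CC#N`, Si8-O9 has to form and Si8-N4 has to break.

As drawn, from left to right, this step is a 1,3-shift of a silyl group from nitrogen to oxygen.

What stands at the reacting atoms in the reactant? N4 carries three groups: the silicon Si8, the formyl carbon C3 and a methylene carbon that bears the cyano group. Si8 carries three methyl groups besides N4. C3 carries one hydrogen and a double bond to O9. The reactant is a formamide with a trimethylsilyl group on its nitrogen.

How are the two ends of the shift linked? N4 and O9 are both bonded to C3, so Si8 passes between two atoms on the same carbon.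

What is new in the product? O9 now bears the trimethylsilyl group through the new Si8-O9 bond. N4-C3 rises to a double bond, and C3-O9 drops to a single bond. N4 now bears C3 and the methylene carbon. The product is a silyl imidate, drawn with O9 and the methylene carbon on opposite sides of the new double bond.

Electronic energies in the gas phase, barriers from the reactant at its lowest located minimum; both levels on geometries from B3LYP-D3(BJ)/def2-SVP. This step's barrier is 23.0 kcal/mol at B3LYP-D3(BJ)/def2-SVP and 22.4 kcal/mol at B3LYP-D3(BJ)/def2-TZVP: it moves by -0.6 kcal/mol. For that change the class's median is -0.5 kcal/mol over 185 steps computed alike; eight of ten lie between -0.9 kcal/mol and -0.2 kcal/mol; this step lies inside that span. What carries over to a next step computed alike is the barrier at B3LYP-D3(BJ)/def2-SVP plus the class's median, with an allowance of 0.4 kcal/mol, as an estimate of the barrier at B3LYP-D3(BJ)/def2-TZVP: the sum lay that near in eight of ten or more of the steps counted. Left as it stands, this step's 23.0 kcal/mol at B3LYP-D3(BJ)/def2-SVP lies 0.6 kcal/mol from its barrier at B3LYP-D3(BJ)/def2-TZVP; once the median is added the distance is 0.1 kcal/mol (the sum: 22.5 kcal/mol): within the allowance. This step belongs to the 185 steps counted.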